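`CC(C)c1ccc(/[C:8](=[N:2]\C)[N:5]=[N+:1]=[N-:4])cc1`

The question: what are the barrier and the reaction energy of this step at each level of theory applied to one set of optimised structures, and what is the shift in the barrier against the level of the geometry?

C8 carries a benzene ring whose opposite position holds an isopropyl group, and C8 is double-bonded to N2, which carries a methyl group. The remaining bond of C8 goes to N5, the inner end of the azide chain N5, N1, N4, with the formal positive charge on N1 and the formal negative charge on N4. The step as drawn is `CC(C)c1ccc(/[C:8](=[N:2]\C)[N:5]=[N+:1]=[N-:4])cc1>>CC(C)c1ccc(-[c:8]2[n:2](C)[n:4][n:1][n:5]2)cc1`. The step drawn here, read from left to right, is an azide-tetrazole ring closure.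

On the product side, N4 is bonded to N2, and C8, N2, N4, N1 and N5 make up a five-membered ring. The methyl group stays on N2 and the benzene ring stays on C8. N2-N4 is the new bond. In a Kekulé drawing of the product, C8-N5 rises to a double bond, and N2-C8 and N1-N5 drop to single bonds.

The saddle point and the minima on both sides were optimised at B3LYP-D3(BJ)/def2-SVP, and each further level is a single point on those structures. How high is the barrier at the level of the geometry, what is the reaction energy there, and what do the single points give?

The level is B3LYP-D3(BJ)/def2-SVP in the gas phase and the energies are given in electronic energy, unless something else is named; a barrier is counted from the reactant at its lowest located minimum. For the step itself, the calculation finds a 13.0 kcal/mol barrier in electronic energy above the reactant at its lowest located minimum at B3LYP-D3(BJ)/def2-SVP in the gas phase. Beside it stands a -18.2 kcal/mol reaction energy in electronic energy between the separate, relaxed molecules of the two sides at B3LYP-D3(BJ)/def2-SVP in the gas phase.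

The next level is B3LYP-D3(BJ)/def2-TZVP, where only the basis set is new. This single point yields a 13.7 kcal/mol barrier in electronic energy above the reactant at its lowest located minimum at B3LYP-D3(BJ)/def2-TZVP//B3LYP-D3(BJ)/def2-SVP in the gas phase. Alongside it comes a -16.8 kcal/mol reaction energy in electronic energy between the separate, relaxed molecules of the two sides at B3LYP-D3(BJ)/def2-TZVP//B3LYP-D3(BJ)/def2-SVP in the gas phase. Against the level of the geometry, in electronic energy in the gas phase, the change from B3LYP-D3(BJ)/def2-SVP to B3LYP-D3(BJ)/def2-TZVP//B3LYP-D3(BJ)/def2-SVP moves the barrier, counted from the reactant at its lowest located minimum, by 0.7 kcal/mol, which counts as about the same.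

Then comes ωB97X-D/def2-SVP, which keeps the basis set of the optimisation. Here the computed step has a 14.3 kcal/mol barrier in electronic energy above the reactant at its lowest located minimum at ωB97X-D/def2-SVP//B3LYP-D3(BJ)/def2-SVP in the gas phase. Paired with it is a -23.5 kcal/mol reaction energy in electronic energy between the separate, relaxed molecules of the two sides at ωB97X-D/def2-SVP//B3LYP-D3(BJ)/def2-SVP in the gas phase. As for the shift, in electronic energy in the gas phase, the change from B3LYP-D3(BJ)/def2-SVP to ωB97X-D/def2-SVP//B3LYP-D3(BJ)/def2-SVP raises the barrier, counted from the reactant at its lowest located minimum, by 1.3 kcal/mol.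

Two further basis sets remain for this second name of method. The saddle point stands at a 14.2 kcal/mol barrier in electronic energy above the reactant at its lowest located minimum at ωB97X-D/6-311+G(d,p)//B3LYP-D3(BJ)/def2-SVP in the gas phase. The two sides are related by a -22.8 kcal/mol reaction energy in electronic energy between the separate, relaxed molecules of the two sides at ωB97X-D/6-311+G(d,p)//B3LYP-D3(BJ)/def2-SVP in the gas phase. Once more, in electronic energy in the gas phase, the change from B3LYP-D3(BJ)/def2-SVP to ωB97X-D/6-311+G(d,p)//B3LYP-D3(BJ)/def2-SVP raises the barrier, counted from the reactant at its lowest located minimum, by 1.2 kcal/mol.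

The remaining level is ωB97X-D/def2-TZVP. The same structures now have a 15.2 kcal/mol barrier in electronic energy above the reactant at its lowest located minimum at ωB97X-D/def2-TZVP//B3LYP-D3(BJ)/def2-SVP in the gas phase. With it goes a -22.2 kcal/mol reaction energy in electronic energy between the separate, relaxed molecules of the two sides at ωB97X-D/def2-TZVP//B3LYP-D3(BJ)/def2-SVP in the gas phase. For this single point, in electronic energy in the gas phase, the change from B3LYP-D3(BJ)/def2-SVP to ωB97X-D/def2-TZVP//B3LYP-D3(BJ)/def2-SVP raises the barrier, counted from the reactant at its lowest located minimum, by 2.2 kcal/mol.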